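As drawn, the diene `CO/[CH:1]=[CH:6]/[CH:8]=[CH:5]/C` carries a methoxy group on C1 and a methyl group on C5, its two termini, while the alkene `O=C[CH:7]=[CH2:9]` carries an aldehyde group on C7 and leaves C9 as a plain methylene end. In the product `CO[C@@H:1]1[CH:6]=[CH:8][C@H:5](C)[C@H:7](C=O)[CH2:9]1` a ring of six carbon atoms has closed. C5-C7 forms and C1-C9 forms, C8-C6 rises to a double bond, and C1-C6, C5-C8 and C7-C9 drop to single bonds. At the saddle point the reacting atoms make a ring of six atoms, and its shape is endo, with the aldehyde's carbonyl group s-cis to the C7-C9 double bond.

The forecaster reasoned that trading two pi bonds for two sigma bonds should release a large amount of energy. It reasoned that the new ring should cost next to nothing, and that the lost conjugation of the methoxy oxygen with the diene and of the aldehyde with the alkene should take something back. For the barrier, the forecaster argued that a donor on the diene and an acceptor on the alkene should bring the frontier orbitals close. The forecaster thought that the pairing of C1 with C9 was not the best match of orbital coefficients, and that the methyl group on C5 would press against the aldehyde group on C7.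

A convention is needed at this point: unless something else is named, an energy here is an electronic energy at ωB97M-V/def2-TZVP on geometries from B3LYP-D3(BJ)/def2-SVP in the gas phase, and a barrier is counted from the separated molecules. The calculation finds a barrier in electronic energy above the separated molecules at ωB97M-V/def2-TZVP//B3LYP-D3(BJ)/def2-SVP in the gas phase that comes to 17.9 kcal/mol. On this quantity, the blind forecast of 16.0 kcal/mol for the barrier in electronic energy above the separated molecules at ωB97M-V/def2-TZVP//B3LYP-D3(BJ)/def2-SVP in the gas phase lies 1.9 kcal/mol under the calculated value and counts as a hit. For the energy of the whole step, the blind forecast of -35.0 kcal/mol for the reaction energy in electronic energy between the separate, relaxed molecules of the two sides at ωB97M-V/def2-TZVP//B3LYP-D3(BJ)/def2-SVP in the gas phase lies 3.6 kcal/mol over the calculated value.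

The same saddle point carries other numbers once the kind of energy is changed. As a start, going from electronic energy to electronic energy with zero-point energy at B3LYP-D3(BJ)/def2-SVP in the gas phase raises the barrier, counted from the separated molecules, by 2.1 kcal/mol. The enthalpy version is a barrier in enthalpy above the separated molecules at ωB97M-V/def2-TZVP//B3LYP-D3(BJ)/def2-SVP in the gas phase that comes to 18.9 kcal/mol. With thermal and entropic terms included one obtains a barrier in free energy (harmonic, 1 atm) above the separated molecules at ωB97M-V/def2-TZVP//B3LYP-D3(BJ)/def2-SVP in the gas phase that comes to 33.3 kcal/mol. Treating the low modes differently yields a barrier in free energy (low modes after Grimme, 1 atm) above the separated molecules at ωB97M-V/def2-TZVP//B3LYP-D3(BJ)/def2-SVP in the gas phase that comes to 33.6 kcal/mol. The standard state of a free energy fixes the concentration to which every species is referred, one mole per litre being the usual choice for a dissolved species in place of one atmosphere of gas. Referred to that state, the computed structure has a barrier in free energy (harmonic, 1 M) above the separated molecules at ωB97M-V/def2-TZVP//B3LYP-D3(BJ)/def2-SVP in the gas phase that comes to 31.4 kcal/mol.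

The remaining choice is the point from which the count starts. Taking the complex as zero gives a barrier in electronic energy above the complex of the two partners at ωB97M-V/def2-TZVP//B3LYP-D3(BJ)/def2-SVP in the gas phase that comes to 18.7 kcal/mol. In free energy the same zero leads to a barrier in free energy (harmonic, 1 M) above the complex of the two partners at ωB97M-V/def2-TZVP//B3LYP-D3(BJ)/def2-SVP in the gas phase that comes to 22.5 kcal/mol.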